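Which single atom has to move to get from the left structure to the right one, and where does it stand at the saddle point?

I start from the drawing: `N#C[C:5]#[N+:9][N-:7][C:4]1=[C:2]([CH3:3])CCCC1>>N#C/[CH:5]=[N:9]/[N:7]=[C:4]1/CCCC[C:2]1=[CH2:3]`.

On the left I see a six-membered carbon ring. C2 and C4 share its double bond. C2 carries a methyl group, C3, and H3 is one of the hydrogens of that group. C4 carries N7, which bears the formal negative charge. N7 is joined to N9, which bears the formal positive charge. N9 is triple-bonded to C5, and C5 carries a cyano group.

On the right, C5 holds the former H3. So H3 is the atom that moves. H3-C3 breaks. H3-C5 forms.

The step drawn here, read from left to right, is a [1,6] shift of hydrogen from a methyl group, cis to the dipole on the far carbon of the vinyl group, to the nitrile carbon of an N-vinyl nitrile imine, giving an azine. This shift is one of two rival steps of this nitrile imine, and this calculation does not show it to beat the other, ring closure to a 4H-pyrazole.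

The drawing asks for more than the hydrogen. C3-C2 rises to a double bond. C2-C4 drops to a single bond. C4-N7 rises to a double bond. C5-N9 drops from a triple to a double bond. I keep those in mind and turn to H3.

I need a scale before I look at the saddle point. At the two ends of the path I take H3-C3 at 1.11 Å at the reactant end of the path and H3-C5 at 1.10 Å at the product end of the path.

Now the saddle point itself. Where is H3 between C3 and C5? The optimised structure has 1.36 Å for H3-C5 and 1.36 Å for H3-C3 at the transition state.

Lengths alone do not finish the job, so I bring in bond orders. Bond orders are Wiberg bond orders in the IAO basis and charges are IAO charges, at B3LYP-D3(BJ)/def2-SVP. How far has each of the two bonds come? The new bond shows an H3-C5 bond order of 0.44 at the transition state, and the old one shows an H3-C3 bond order of 0.47. On the scale of each bond's own change, H3-C5 stands at 48% of its change in bond order, and H3-C3 stands at 50% of its change in bond order. At the transition state, H3-C3 and H3-C5 are about equally far along.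

Where does that put the saddle point on the path? This is a central transition state, with a synchronicity of 0.98 at the transition state. Along the path the bonds change in one stage.

What about the skeleton at that same point? I read a C3-C2 bond order of 1.29 at the transition state and a C4-N7 bond order of 1.29. Beside them stand a C2-C4 bond order of 1.44 and an N7-N9 bond order of 1.42.

Does H3 change its charge on the way? I compare a charge of 0.14 e on H3 at the reactant end of the path with a charge of 0.14 e on H3 at the transition state.

Two questions remain: how high is the climb, and where does the step end? Energies are given in electronic energy with zero-point energy at ωB97M-V/def2-TZVP//B3LYP-D3(BJ)/def2-SVP in the gas phase and a barrier is counted from the minimum at the reactant end of the path, unless something else is named. For the climb, the calculation gives a 21.3 kcal/mol barrier at ωB97M-V/def2-TZVP//B3LYP-D3(BJ)/def2-SVP in the gas phase, in electronic energy with zero-point energy, above the minimum at the reactant end of the path. For the end of the step, I take a -28.2 kcal/mol reaction energy at ωB97M-V/def2-TZVP//B3LYP-D3(BJ)/def2-SVP in the gas phase, in electronic energy with zero-point energy, between the minima at the two ends of the path.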